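`O=c1o[cH:3][cH:9][cH:8][cH:6]1.CS(=O)(=O)/[CH:4]=[CH:1]/C>>CS(=O)(=O)[C@H:4]1[C@@H:6]2C(=O)O[C@@H:3]([CH:9]=[CH:8]2)[C@@H:1]1C`

`O=c1o[cH:3][cH:9][cH:8][cH:6]1.CC(C)/[CH:4]=[CH:1]/C>>CC(C)[C@@H:4]1[C@H:6]2C(=O)O[C@H:3]([CH:9]=[CH:8]2)[C@H:1]1C`

Read from left to right, both reactions drawn here are of one class: each is a Diels-Alder reaction of a 2-pyrone with an alkene.

Same in both: the pyrone ring, made of the ring oxygen, the carbonyl carbon and the ring carbons C3, C9, C8 and C6. C3 sits on the ring oxygen, C6 on the carbonyl carbon, and the ring is drawn with double bonds at C9-C3 and C6-C8. Also the same: the alkene's double bond C4-C1, with a methyl group on C1. Two bonds form in each reaction, C6-C4 and C3-C1, and no bond breaks. C4-C1, C9-C3 and C6-C8 each drop to a single bond, and C8-C9 rises to a double bond.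

The one group that is changed sits on C4: a methylsulfonyl group in the methylsulfonyl member, an isopropyl group in the isopropyl member. It stands directly on a reacting atom, at one end of the new bond C6-C4.

Each product is a bridged bicyclic lactone. Three two-atom bridges link C3 and C6: C9 and C8, C1 and C4, and the ring oxygen with the carbonyl carbon. The new carbocycle runs C6, C4, C1, C3, C9, C8.

The zero of both barriers is the separated molecules; one set of geometries, from B3LYP-D3(BJ)/def2-SVP, serves both kinds of energy, and the harmonic frequencies come from there too; no lower barrier is named where the two lie within 1.0 kcal/mol; the numbers compared are barriers at B3LYP-D3(BJ)/def2-SVP in the gas phase; 298.15 K and 1 atm, ideal gas, are the conditions of the free energies; at the saddle point the two molecules move as one: of two molecules' translation and rotation only one molecule's is left, and the free energy counts that loss where the electronic energy does not.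

For the methylsulfonyl member the barrier in electronic energy is 11.5 kcal/mol, for the isopropyl member it is 18.3 kcal/mol: the methylsulfonyl member has the lower barrier, by 6.8 kcal/mol.

In free energy one finds a barrier of 27.2 kcal/mol for the methylsulfonyl member and of 33.8 kcal/mol for the isopropyl member; the gap is 6.6 kcal/mol, and the lower barrier is the methylsulfonyl member's.

The methylsulfonyl member's barrier moves by +15.7 kcal/mol from electronic energy to free energy, the isopropyl member's by +15.5 kcal/mol; the gap between the two, counted as the isopropyl member's barrier less the methylsulfonyl member's, changes from +6.8 kcal/mol to +6.6 kcal/mol, by 0.2 kcal/mol.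

With 183 pairs of 132 reactions of this class counted, by size, the median move is 15.0 kcal/mol for a barrier and 0.4 kcal/mol for a gap, and eight gaps of ten move by 0.7 kcal/mol or less; of the 132 pairs whose gap is called in electronic energy, the order in free energy is the same in 119, the reverse in 1 and too close to call in 12; the count takes in this pair too.

With a further pair of the class in view, the estimate of the gap in free energy is the gap in electronic energy, to within 0.7 kcal/mol in eight cases of ten; against a gap's 0.4 kcal/mol, a barrier's own median move is 15.0 kcal/mol: twice as much or more; these numbers are on the change of the kind of energy alone, not on how true the harmonic treatment is.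

This pair's own move of the gap, 0.2 kcal/mol, lies within the 0.7 kcal/mol that covers eight cases of ten; the order of the two holds, with the methylsulfonyl member the lower in electronic energy as in free energy.

How often such an estimate holds was counted on some computed cases of the class; for further cases it may hold less often.

With the geometries unchanged, a better level, ωB97M-V/def2-TZVP, gives electronic barriers of 18.8 kcal/mol for the methylsulfonyl member and 22.3 kcal/mol for the isopropyl member.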